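`[CH2:2]=[S+:6][O-:5].C[C:7]#[C:3]C(F)(F)F`

Two bonds have to be made here, C2-C3 and O5-C7, and one drawing carries them both: `[CH2:2]=[S+:6][O-:5].C[C:7]#[C:3]C(F)(F)F>>C[C:7]1=[C:3](C(F)(F)F)[CH2:2][S:6][O:5]1`. The step drawn here, read from left to right, is a 1,3-dipolar cycloaddition of a sulfine (a thiocarbonyl oxide) to an alkyne. On the left stands the sulfine `[CH2:2]=[S+:6][O-:5]`, a methylene carbon C2 double-bonded to S6, with S6 single-bonded to O5. S6 bears a formal plus charge and O5 a formal minus charge. Its partner is the alkyne `C[C:7]#[C:3]C(F)(F)F`, with a triple bond between C7 and C3, a methyl group on C7 and a trifluoromethyl group on C3. Neither alkyne carbon carries a hydrogen. On the right stands one neutral molecule, `C[C:7]1=[C:3](C(F)(F)F)[CH2:2][S:6][O:5]1`, built on a five-membered ring of O5, S6, C2, C3 and C7. The methylene carbon C2 of the sulfine is now joined to C3, the carbon with the trifluoromethyl group, and O5 is joined to C7, the carbon with the methyl group. In the ring, S6 has two neighbours, C2 and O5, and the formal charges are gone. No bond is gone outright from the drawing. C2-S6 drops to a single bond. C3-C7, a triple bond on the left, stands as a double bond in the ring. The geometries come from B3LYP-D3(BJ)/def2-SVP and stay the same at both levels; each reaction energy is taken between the separate, relaxed molecules of the two sides; electronic energies in the gas phase are used throughout. This step's reaction energy is -70.4 kcal/mol at B3LYP-D3(BJ)/def2-SVP and -51.0 kcal/mol at B3LYP-D3(BJ)/def2-TZVP: a shift of +19.4 kcal/mol. Over 679 counted steps of this class, the median shift is +19.0 kcal/mol and eight of ten fall between +17.7 kcal/mol and +20.7 kcal/mol; this step is among those counted and lies inside that span. For a further step of this class, add 19.0 kcal/mol to the value at B3LYP-D3(BJ)/def2-SVP, and the result estimates that step's reaction energy at B3LYP-D3(BJ)/def2-TZVP, give or take 1.7 kcal/mol, as far as that span reaches from the median; the margin is on the shift between the two levels alone, not on how accurate either level is. Applied to this step, the rule turns -70.4 kcal/mol into -51.4 kcal/mol (plus 19.0 kcal/mol); the value computed at B3LYP-D3(BJ)/def2-TZVP is -51.0 kcal/mol; the two values lie 0.4 kcal/mol apart, inside the margin.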